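In `C1C[N+:3]([O-:5])=[CH:7]C1.COC[C:4]#[N:6]>>COC[C:4]1=[N:6][C@H:7]2CCC[N:3]2[O:5]1` the bonds to make are C7-N6 and O5-C4, and none of the bonds drawn on the left breaks. As drawn, from left to right, this step is a 1,3-dipolar cycloaddition of a nitrone to a nitrile. The nitrone, `[O-:5][N+:3]1=[CH:7]CCC1`, is a ring of five atoms: N3, C7 and three methylene carbons. N3 carries the formal positive charge, and O5, bonded to N3 outside the ring, carries the formal negative charge. C7 is the ring carbon double-bonded to N3, and it bears one hydrogen. The nitrile, `COC[C:4]#[N:6]`, is a cyano group, C4 triple-bonded to N6, with a methoxymethyl group on C4. N6 bears no substituent. The two ends of the nitrone, C7 and O5, meet the two ends of the nitrile, N6 and C4: C7 bonds to the nitrogen, and O5 bonds to the carbon that carries the methoxymethyl group. C7-N3 drops to a single bond. N6-C4, triple as drawn on the left, is a double bond on the right. None of the bonds in the methoxymethyl group or at the three ring methylene carbons changes. What is new in the product, `COC[C:4]1=[N:6][C@H:7]2CCC[N:3]2[O:5]1`, is a second ring of five atoms, made of O5, C4, N6, C7 and N3 and fused to the first ring through C7 and N3. The formal charges on N3 and O5 are gone. C7 now bears N6, keeps its hydrogen and is drawn as a stereocentre, and C4 bears O5, N6 and the methoxymethyl group. On geometries from B3LYP-D3(BJ)/def2-SVP throughout: electronic energies in the gas phase, with barriers from the separated molecules. At B3LYP/def2-SVP this step's barrier is 12.1 kcal/mol, at B3LYP-D3(BJ)/def2-SVP 6.5 kcal/mol: a move by -5.6 kcal/mol. That move has a median of -6.6 kcal/mol in its class (36 steps computed alike) and runs from -7.4 kcal/mol to -5.7 kcal/mol in eight of ten: this step lies over the upper end of that span. For a next step of this class computed alike: add the class's median to the barrier at B3LYP/def2-SVP and allow for 0.9 kcal/mol: in eight of ten or more of these steps the sum lay that near the barrier at B3LYP-D3(BJ)/def2-SVP. For this step the sum is 5.5 kcal/mol and the barrier at B3LYP-D3(BJ)/def2-SVP 6.5 kcal/mol: 1.0 kcal/mol apart, outside the allowance; taken as it is, the barrier at B3LYP/def2-SVP misses that at B3LYP-D3(BJ)/def2-SVP by 5.6 kcal/mol; this step is one of the 36 steps counted.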